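`O=[N+]([O-])c1cccc(/[CH:3]=[CH:9]\[CH2:7][O:1][C:8]#[N:5])c1`

The ring of atoms in which the bonds change holds six atoms, N5, C8, O1, C7, C9 and C3, in the reaction `O=[N+]([O-])c1cccc(/[CH:3]=[CH:9]\[CH2:7][O:1][C:8]#[N:5])c1>>O=[N+]([O-])c1cccc([C@@H:3]([N:5]=[C:8]=[O:1])[CH:9]=[CH2:7])c1`. The reactant is an allyl cyanate. Its oxygen O1 is bonded to the methylene carbon C7 and to the cyanate carbon C8, and C8 is triply bonded to the terminal nitrogen N5. C7 is joined to C9, which carries one hydrogen and is double-bonded to C3 with Z geometry as drawn. C3 carries one hydrogen and a benzene ring, and that ring bears a nitro group meta to C3. In the one step drawn, the new bond N5-C3 forms between the terminal nitrogen and the ring-bearing carbon, and O1-C7 breaks. At the cyanate end, C8-O1 rises to a double bond and N5-C8 drops to a double bond. Along the allyl part, C9-C3 drops to a single bond and C7-C9 rises to a double bond. The product is an isocyanate, with C8 doubly bonded to both N5 and O1. C3 is now a stereocentre bearing N5, its hydrogen, the benzene ring and a vinyl group, whose methylene end is C7.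

We have computed 47 reactions of this reaction's class ourselves and counted them into a card (the numbers of one class's reactions, counted together); as drawn, each of them is a [3,3]-sigmatropic rearrangement of an allylic cyanate or thiocyanate to an isocyanate or isothiocyanate; without exception they start from an allyl cyanate. From one of the card's reactions to the next the (Z) group on the end carbon of the allyl part of the cyanate changes; nothing else that is drawn differs among them. The level is ωB97M-V/def2-TZVP//B3LYP-D3(BJ)/def2-SVP in the gas phase, the energies are electronic, and a barrier counts from the minimum at the reactant end of the path. The card's barriers: median 18.9 kcal/mol; eight in ten from 13.8 kcal/mol to 21.0 kcal/mol. As an estimate for a member left out, the median of the others has a mean absolute error of 1.7 kcal/mol; for 70% of the members it lies within two kcal/mol. Estimated from the other members alone, this reaction's barrier is 18.9 kcal/mol. This reaction's own calculation finds a barrier of 19.1 kcal/mol. Among the card's barriers this one lies inside the span that holds eight of ten. By 0.2 kcal/mol the estimate is too low: a miss smaller than the card's mean error, 1.7 kcal/mol. At the saddle point, the card has N5-C3 between 2.42 Å and 2.66 Å in eight of ten reactions and estimates 2.52 Å; calculated: 2.52 Å; the card has O1-C7 between 2.02 Å and 2.08 Å in eight of ten reactions and estimates 2.04 Å; calculated: 2.04 Å.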